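`CC(=O)OC[N+:1]([BH-:7](C)C)=[CH2:9]>>CC(=O)OC[N:1]([B:7](C)C)[CH3:9]`

`C[BH-:7](C)[N+:1](c1cc(F)cc(F)c1)=[CH2:9]>>C[B:7](C)[N:1](c1cc(F)cc(F)c1)[CH3:9]`

The two reactions drawn here belong to one class: read from left to right, each is a hydride shift from boron to carbon in the Lewis adduct of a borane and an imine.

The single change between the two structures is the third group on N1. The acetoxymethyl member carries an acetoxymethyl group there, and the 3,5-difluorophenyl member carries a 3,5-difluorophenyl ring. In the acetoxymethyl member, a methylene carbon joins N1 to the oxygen of an acetate ester. In the 3,5-difluorophenyl member, a carbon of a six-membered benzene ring is bonded directly to N1, and the two fluorines stand meta to that carbon.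

The rest of the drawing is common to both. N1 bears a formal positive charge and is double-bonded to the methylene carbon C9. It is also bonded to B7, which bears a formal negative charge, two methyl groups and the hydrogen H7. In both reactions, H7-C9 forms, B7-H7 breaks and C9-N1 drops to a single bond. The changed group stands on N1, an atom of the C9-N1 bond and the direct neighbour of both B7 and C9.

Each product is a neutral aminoborane. C9 is now a methyl group on N1, and B7 has three bonds: two to its methyl groups and one to N1.

The numbers compared are electronic energies in the gas phase; which barrier is the lower is said only for gaps over 1.0 kcal/mol; the geometries come from B3LYP-D3(BJ)/def2-SVP for both levels; a barrier means, for both members, the height above the reactant at its lowest located minimum.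

The barriers at B3LYP-D3(BJ)/def2-SVP are 25.4 kcal/mol for the acetoxymethyl member and 24.0 kcal/mol for the 3,5-difluorophenyl member, a gap of 1.4 kcal/mol with the 3,5-difluorophenyl member as the lower.

At B3LYP-D3(BJ)/def2-TZVP one finds a barrier of 25.3 kcal/mol for the acetoxymethyl member and of 24.1 kcal/mol for the 3,5-difluorophenyl member; the 3,5-difluorophenyl member's is the lower by 1.2 kcal/mol.

With the change of level the acetoxymethyl member's barrier moves by -0.1 kcal/mol and the 3,5-difluorophenyl member's by +0.1 kcal/mol; the gap between the two, counted as the 3,5-difluorophenyl member's barrier less the acetoxymethyl member's, changes from -1.4 kcal/mol to -1.2 kcal/mol, by 0.2 kcal/mol.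

For the 115 pairs counted in this class, which 80 reactions make up, by size, the median move is 0.3 kcal/mol for a barrier and 0.3 kcal/mol for a gap, and eight gaps of ten move by 0.6 kcal/mol or less; counted over the 75 pairs whose gap is called at B3LYP-D3(BJ)/def2-SVP: the same order at B3LYP-D3(BJ)/def2-TZVP in 72, the other order in none, too close to call in 3; this pair is one of those counted.

With a further pair of the class in view, carry the gap over from B3LYP-D3(BJ)/def2-SVP to B3LYP-D3(BJ)/def2-TZVP unchanged and allow 0.6 kcal/mol, which covers eight cases of ten; a single barrier moves no further here than a gap: 0.3 kcal/mol in the median against 0.3 kcal/mol; what is counted is what the change of level does to a pair's gap, not the error of either level.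

With 0.2 kcal/mol, the move of this pair's gap lies within the allowance of 0.6 kcal/mol; the 3,5-difluorophenyl member has the lower barrier at B3LYP-D3(BJ)/def2-SVP and at B3LYP-D3(BJ)/def2-TZVP alike: the order holds.

How often such an estimate holds was counted on some computed cases of the class; for further cases it may hold less often.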